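`O=[N+]([O-])[C:8](/[CH:1]=[CH:9]\[CH:2]=[CH2:10])=[C:5]=[O:6]`

In the reactant a nitro group sits on C8, and C8 is doubly bonded to C5, the ketene carbon, whose oxygen is O6. C8 carries one further group, a carbon chain C1, C9, C2, C10 with double bonds drawn at C1-C9 and C2-C10. C1, C9 and C2 each bear one hydrogen, and the chain ends in the methylene carbon C10, which bears two. C5 bears no hydrogen and has only C8 and O6 as neighbours. The nitrogen of the nitro group carries a formal positive charge and one of its oxygens a formal negative charge; the nitro group takes part in none of the bonds that change.

The reaction as drawn is `O=[N+]([O-])[C:8](/[CH:1]=[CH:9]\[CH:2]=[CH2:10])=[C:5]=[O:6]>>O=[N+]([O-])[C:8]1=[CH:1][CH:9]=[CH:2][CH2:10][C:5]1=[O:6]`. The step drawn here, read from left to right, is a six-electron ring closure of a dienylketene to a cyclohexa-2,4-dienone. The product `[O:6]=[C:5]1[CH2:10][CH:2]=[CH:9][CH:1]=[C:8]1[N+](=O)[O-]` holds a six-membered ring that carries a ketone oxygen and, on the neighbouring ring carbon, the nitro group. Reactant and product are isomers. C5-C10 forms as the one new bond, joining the end of the chain to the ketene carbon. The double bonds shift along the chain: C8-C1 and C9-C2 each rise to a double bond, while C5-C8, C1-C9 and C2-C10 each drop to a single bond. C5-O6 is drawn double on both sides.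

What the structures leave open is where the transition state lies, how high it stands and how the new bond progresses along the path. For the numbers that bear on these points, the level is B3LYP-D3(BJ)/def2-SVP in the gas phase and the energies are given in electronic energy, unless something else is named; a barrier is counted from the minimum at the reactant end of the path. By bond order is meant the Wiberg bond order in the IAO basis, by charge the IAO charge. The atoms to look at along the path are C5 and C10.

Where does the transition state lie? The transition state lies at 41% of the stretch of the path in which the bonds change. Judged by how far the bond changes have come, the transition state is early. Across the gap between C5 and C10, at 41% of the stretch of the path in which the bonds change the electronic energy at B3LYP-D3(BJ)/def2-SVP in the gas phase is 6.0 kcal/mol above the minimum at the reactant end of the path, with C5-C10 at 2.22 Å (bond order 0.28).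

How high is the barrier of the step? The calculation gives a 6.0 kcal/mol barrier in electronic energy above the minimum at the reactant end of the path at B3LYP-D3(BJ)/def2-SVP in the gas phase. Beside it stands a 9.3 kcal/mol barrier in electronic energy above the minimum at the reactant end of the path at ωB97M-V/def2-TZVP//B3LYP-D3(BJ)/def2-SVP in the gas phase.

How many stages does the path have? The path has a single stage.

Where along the stretch does the new bond C5-C10 reach the middle of its change? C5-C10 is half changed at 58% of the stretch of the path in which the bonds change.

Between C5 and C10 once again, at 97% of the stretch of the path in which the bonds change the electronic energy at B3LYP-D3(BJ)/def2-SVP in the gas phase is 18.4 kcal/mol below the minimum at the reactant end of the path, with C5-C10 at 1.62 Å (bond order 0.91). The point at 97% of that stretch is not the path's end: its energy stands 7.4 kcal/mol above the minimum at the product end of the path. Computed for the step is a -25.8 kcal/mol reaction energy in electronic energy between the minima at the two ends of the path at B3LYP-D3(BJ)/def2-SVP in the gas phase.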